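We begin with what the forecaster can see, the reaction as drawn on our board: `C/[CH:7]=[CH:9]/Br.Clc1ccc([C:10](=[O:4])[O:3][OH:2])cc1>>C[C@@H:7]1[C@@H:9](Br)[O:2]1.Clc1ccc([C:10]([OH:4])=[O:3])cc1`. It can also see which bonds change, but it sees no energy, no length and no charge of the calculation. The step drawn here, read from left to right, is an epoxidation of an alkene by a peracid (the Prilezhaev reaction). Partner A is `C/[CH:7]=[CH:9]/Br`, which bears C7 and C9, and partner B is `[O:4]=[C:10]([O:3][OH:2])c1ccc(Cl)cc1`, which bears O2, O3, O4, H2 and C10.

Let us read the drawing slowly. C7 and C9 share a double bond, C7 carries a methyl group and C9 carries the bromine. In the other molecule O2 carries H2 and is joined to O3, and O3 is joined to C10, which also bears the carbonyl oxygen O4. Three bonds form, C7-O2, C9-O2 and H2-O4, and two break, O2-H2 and O2-O3.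

Now we follow the forecaster's thinking. The forecaster reasoned that the electron richness of partner A would set the barrier. It reasoned that the bromine on C9 would pull density out of the double bond, and that the methyl group on C7 would help by donation. The forecaster thought that the chloro group on the ring of partner B would compensate partly. The forecaster concluded that these effects would fix its figure for the barrier. For the geometry, the forecaster reasoned that C7 would stabilise a developing positive charge better than C9. It reasoned that O2 would therefore sit closer to C9. The forecaster expected the proton transfer to be only beginning at the saddle point, with O2-H2 stretched slightly. The forecaster argued that long new bonds and a proton that had hardly moved would place the transition state close to the reactants, so the call should be early.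

We turn to the calculation, starting with the height of the climb. The setting, unless another is named: electronic energy, ωB97M-V/def2-TZVP//B3LYP-D3(BJ)/def2-SVP, the gas phase, with a barrier measured from the separated molecules. We ask first what each partner pays to reach the saddle point. The electronic distortion energy of partner B at B3LYP-D3(BJ)/def2-SVP in the gas phase, 27.7 kcal/mol, is larger than that of partner A, 2.6 kcal/mol. The 2.6 kcal/mol of electronic energy to distort partner A, the 27.7 kcal/mol of electronic energy to distort partner B and the electronic interaction energy of -16.7 kcal/mol between them add up to the barrier of 13.6 kcal/mol in electronic energy above the separated molecules at B3LYP-D3(BJ)/def2-SVP in the gas phase. Next we keep the geometries and change the functional. With the saddle point and the minima on both sides kept as optimised at B3LYP-D3(BJ)/def2-SVP, the barrier in electronic energy above the separated molecules in the gas phase comes to 13.6 kcal/mol at B3LYP-D3(BJ)/def2-SVP, 12.3 kcal/mol at B3LYP-D3(BJ)/6-31G(d), 26.9 kcal/mol at M06-2X/6-31G(d), 17.1 kcal/mol at PBE0-D3(BJ)/def2-SVP and 25.0 kcal/mol at ωB97M-V/def2-TZVP. The blind forecast of 19.0 kcal/mol for the barrier in electronic energy above the separated molecules at ωB97M-V/def2-TZVP//B3LYP-D3(BJ)/def2-SVP in the gas phase was 6.0 kcal/mol too low.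

Now we look at the saddle point itself. Charges are IAO charges and bond orders are Wiberg bond orders in the IAO basis, at B3LYP-D3(BJ)/def2-SVP. The structure has a single imaginary frequency of 454i cm-1, and the path runs in one stage. For the bond from O2 to the bromine-bearing carbon, the optimised structure has C9-O2 at 2.21 Å at the transition state. The forecast of 2.05 Å for C9-O2 was 0.16 Å too short. On the methyl-bearing carbon, C7-O2 at the transition state, 1.95 Å, is shorter than C9-O2, 2.21 Å. The forecast that O2 would sit closer to C9 did not hold. At the hydroxyl group, the path goes from O2-H2 at 0.99 Å at the reactant end of the path to O2-H2 at 1.01 Å at the transition state. The forecast of 1.05 Å for O2-H2 was 0.04 Å too long, which counts as a hit. Toward the carbonyl oxygen, O2-H2 at the transition state, 1.01 Å, is shorter than H2-O4, 1.61 Å. Then comes the oxygen-oxygen bond, with O2-O3 at 1.42 Å at the reactant end of the path and O2-O3 at 1.84 Å at the transition state.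

What about the electrons moving between the molecules? Partner A has given up 0.33 e of charge at the transition state, and partner B has taken up 0.33 e of charge at the transition state. On the frontier orbitals, the gap from the HOMO of partner B to the LUMO of partner A at B3LYP-D3(BJ)/def2-SVP, 7.3 eV, is larger than the gap from the HOMO of partner A to the LUMO of partner B at B3LYP-D3(BJ)/def2-SVP, 4.6 eV.

How far has each bond come? C7-O2 stands at 40% of its change in bond order at the transition state, and C9-O2 stands at 26% of its change in bond order. O2-O3 stands at 48% of its change in bond order. H2-O4 stands at 15% of its change in bond order, and O2-H2 stands at 11% of its change in bond order. Along the path H2-O4 and O2-H2 change together. On average the several forming and breaking bonds stand at 28% of their change in bond order at the transition state. The blind forecast that the transition state would be early holds: this is an early transition state.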